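`C[Si](C)(C)O/[CH:5]=[CH:3]/[O:6][CH2:7][C:8]#[CH:2]>>C[Si](C)(C)O[C@H:5]([CH:2]=[C:8]=[CH2:7])[CH:3]=[O:6]`

`c1ccc(O/[CH:5]=[CH:3]/[O:6][CH2:7][C:8]#[CH:2])cc1>>c1ccc(O[C@@H:5]([CH:2]=[C:8]=[CH2:7])[CH:3]=[O:6])cc1`

The two reactions drawn here belong to one class: read from left to right, each is a propargyl Claisen-type [3,3]-sigmatropic rearrangement to an allene.

The trimethylsiloxy member and the phenoxy member share one reacting chain. C5 is double-bonded to C3, C3 carries O6, O6 is bonded to the methylene carbon C7, and C7 is bonded to C8, which is triple-bonded to the terminal carbon C2. Each reactant is a vinyl propargyl ether, with O6 as the ether oxygen. In both members a new bond C5-C2 forms and the bond O6-C7 breaks, and the reacting atoms form a ring of six atoms at the transition state. C3-O6 rises to a double bond, C5-C3 drops to a single bond, C7-C8 rises to a double bond, and C8-C2 passes from triple to double. The one group that is changed sits on C5, an atom that gains a bond. It is attached to C5 through an oxygen atom, and that oxygen carries a silicon atom with three methyl groups in the trimethylsiloxy member and a phenyl ring in the phenoxy member. Each product is an aldehyde, with C3 as its carbonyl carbon and O6 as its carbonyl oxygen. In each product C5 bears a hydrogen, the changed group, C3 and the allene chain of C2, C8 and C7.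

The geometries come from the gas phase for both media; the zero of both barriers is the reactant at its lowest located minimum; two barriers that lie 1.0 kcal/mol or less apart count as too close to call; all barriers here are electronic energies from one level, B3LYP-D3(BJ)/def2-SVP.

For the trimethylsiloxy member the barrier in the gas phase is 22.6 kcal/mol, for the phenoxy member it is 24.0 kcal/mol; the gap is 1.4 kcal/mol, and the lower barrier is the trimethylsiloxy member's.

The barriers in a conductor-like polarizable continuum model of acetonitrile are 23.0 kcal/mol for the trimethylsiloxy member and 24.8 kcal/mol for the phenoxy member: the two lie 1.8 kcal/mol apart, and the trimethylsiloxy member has the lower barrier.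

With the change of medium the trimethylsiloxy member's barrier moves by +0.4 kcal/mol and the phenoxy member's by +0.8 kcal/mol; with its sign, as the phenoxy member's barrier less the trimethylsiloxy member's, the gap reads +1.4 kcal/mol and then +1.8 kcal/mol: a move of 0.4 kcal/mol.

Over 79 counted pairs, made of 54 reactions of this class, barriers move by 0.5 kcal/mol in the median, gaps by 0.4 kcal/mol, each taken without its sign; in eight of ten pairs the gap moves by 0.7 kcal/mol at most; of the 64 pairs whose gap is called in the gas phase, the order is kept in the conductor-like model of acetonitrile by 62, turned round by none and too close to call for 2; this pair is among those counted.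

When a further pair of the class is taken up, the gap in the gas phase carries over to the conductor-like model of acetonitrile as it is, within 0.7 kcal/mol in eight cases of ten; the barriers themselves move somewhat further: 0.5 kcal/mol in the median against 0.4 kcal/mol, less than twice as far; these numbers leave aside how near the continuum model comes to the truth.

For this pair the gap's move is 0.4 kcal/mol: within the 0.7 kcal/mol of eight in ten; the order of the two holds, with the trimethylsiloxy member the lower in the gas phase as in the conductor-like model of acetonitrile.

How often such an estimate holds was counted on some computed cases of the class; for further cases it may hold less often.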